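Start with what sits on the ring in `CO[C:8]1=[CH:5][C@@H:4](c2cccnc2)[C:9]1=O>>CO[C:8](/[CH:5]=[CH:4]/c1cccnc1)=[C:9]=O`: C8 carries a methoxy group, C4 carries a pyridyl ring and one hydrogen, and C9, the ring atom between them, is a carbonyl carbon. As drawn, from left to right, this step is an electrocyclic ring opening of a cyclobutenone to a vinylketene. What completes the ring? That is C5, which bears one hydrogen and is double-bonded to C8. You are looking at four ring carbons, with C4 as the one stereocentre of the drawing. Which bond is broken? C9-C4 breaks, and the ring is open. What becomes of the other ring bonds? C8-C5 drops to a single bond, C5-C4 rises to a double bond, and C9-C8 rises to a double bond. Now look at what is new in the product. C9 stands as the central carbon of the ketene, double-bonded to C8 and to its oxygen. C4 is an alkene carbon, its stereocentre is gone, and the double bond that carries the pyridyl ring is drawn E. Barriers from the minimum at the reactant end of the path, in electronic energy, in the gas phase, on geometries optimised at B3LYP-D3(BJ)/def2-SVP. At B3LYP-D3(BJ)/def2-SVP this step's barrier is 23.5 kcal/mol, at B3LYP-D3(BJ)/def2-TZVP 21.7 kcal/mol: a move by -1.8 kcal/mol. In its class 127 steps are computed alike, median move -1.4 kcal/mol; eight of ten of those steps lie between -1.9 kcal/mol and -1.1 kcal/mol: this step lies inside that span. The barrier at B3LYP-D3(BJ)/def2-TZVP of a next step computed alike is estimated by its barrier at B3LYP-D3(BJ)/def2-SVP with the class's median added, give or take 0.5 kcal/mol: no fewer than eight of ten counted steps lay within the allowance. Left as they are, this step's two barriers are 1.8 kcal/mol apart; the sum comes to 22.1 kcal/mol with the median, 0.4 kcal/mol away: within the allowance. This step is one of the 127 steps counted.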